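Read the reactant `N/[CH:7]=[CH:8]\N[CH:6]=[C:9]=O` from left to right. C7 carries a free amino group and is joined by a double bond to C8. C8 is attached to the linking nitrogen, whose other neighbour is C6. C6 is the outer carbon of a ketene, and C9 is the middle carbon of that ketene, bearing the oxygen. In the product `N[C@@H:7]1[C:9](=O)[C@@H:6]2N[C@@H:8]21` there are two new carbon-carbon bonds. C7-C9 forms, which gives a four-membered ring made of C7, C9, C6 and C8, with the carbonyl group kept on C9. C6-C8 forms as well, and with the linking nitrogen it makes a three-membered ring that shares this bond with the four-membered one. On the drawing, C8-C7 drops to a single bond, and C6-C9 drops to a single bond too.

What would one expect from these structures alone? The forecaster reasoned that the middle ketene carbon C9 is the natural place for attack and that C7 is the alkene carbon able to reach it. It reasoned that both nitrogen groups feed electron density into the forming rings, so the C7-C9 contact should move first. The closing of the three-membered ring was expected to be the harder part, since both carbons would have to pyramidalise, so C6-C8 should come afterwards. The forecaster pictured one transition state followed by a drawn-out closing of the small ring, and it concluded that the path would divide into two stages. It judged that the transition state would sit about midway along the bond changes. The forecaster thought the barrier would be above that of an ordinary ketene cycloaddition between two separate molecules, because two small fused rings are built and because the conjugation of both reacting ends would be given up.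

Now to the computed path, with two conventions up front. For the energies, energies are given in electronic energy at B3LYP-D3(BJ)/def2-SVP in the gas phase, unless something else is named, and a barrier is counted from the minimum at the reactant end of the path. For the bonds, by bond order is meant the Wiberg bond order in the IAO basis, by charge the IAO charge.

The place to look first is the middle of the bond-changing stretch, with an eye on the two new contacts side by side: at 50% of the stretch of the path in which the bonds change the electronic energy at B3LYP-D3(BJ)/def2-SVP in the gas phase is 34.9 kcal/mol above the minimum at the reactant end of the path, with C6-C8 at 2.04 Å (bond order 0.28), C7-C9 at 1.78 Å (0.61). Where does the top of the hill lie? The transition state comes at 54% of the stretch of the path in which the bonds change. On its position, the blind forecast that the transition state would be central holds: judged by how far the bond changes have come, the transition state is central.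

How high is that top? The path's own level yields a 35.1 kcal/mol barrier in electronic energy above the minimum at the reactant end of the path at B3LYP-D3(BJ)/def2-SVP in the gas phase. A single-point energy on the same geometries returns a 35.4 kcal/mol barrier in electronic energy above the minimum at the reactant end of the path at ωB97M-V/def2-TZVP//B3LYP-D3(BJ)/def2-SVP in the gas phase. As for the height, the blind forecast of 35.0 kcal/mol for the barrier in electronic energy above the minimum at the reactant end of the path at B3LYP-D3(BJ)/def2-SVP in the gas phase lies 0.1 kcal/mol under the calculated value and counts as a hit.

Next comes the question of which new bond moves when. C7-C9 reaches half of its change at 39% of the stretch of the path in which the bonds change. C6-C8 reaches half of its change at 63% of that stretch. The sequence: the blind forecast that C7-C9 would change before C6-C8 along the path holds: along the path C6-C8 lags behind C7-C9.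

What remains is the product end of the stretch, where the thing to check is the bond shared by the two rings: at 99% of the stretch of the path in which the bonds change the electronic energy at B3LYP-D3(BJ)/def2-SVP in the gas phase is 19.9 kcal/mol above the minimum at the reactant end of the path, with C6-C8 at 1.62 Å (bond order 0.80), C7-C9 at 1.54 Å (0.91). Does the path between these points break into separate episodes? The blind forecast that the path would run in two stages does not hold: the path runs in one stage.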